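How does a sulfur atom that holds its allyl group through oxygen come to hold it through carbon? Here is the step as drawn: `C[C:7](=[CH2:5])[CH2:1][O:9][S@@:2](=O)c1cc(F)cc(F)c1>>C[C:7]([CH2:5][S:2](=O)(c1cc(F)cc(F)c1)=[O:9])=[CH2:1]`. The step drawn here, read from left to right, is a [2,3] rearrangement of an allyl sulfinate to an allyl sulfone.

Read the left side with me. C1 is a methylene end that carries O9, and O9 is joined to S2. S2 also carries a second oxygen and a ring with two fluorines. C7 bears a methyl group and is double-bonded to the other methylene end, C5. What must change? You can see it from the two drawings: C5-S2 forms and C1-O9 breaks. C7-C1 rises to a double bond, C5-C7 drops to a single bond, and O9-S2 rises to a double bond. Count the reacting atoms, C5, C7, C1, O9 and S2, and you have the ring of five atoms at the transition state.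

The bond orders are of Wiberg's kind, in the IAO basis and the charges are IAO charges, at B3LYP-D3(BJ)/def2-SVP. Now you can ask the real question: does the old bond go before the new one forms? Start with the geometry. The transition state has 2.54 Å for C5-S2 and 2.09 Å for C1-O9 at the transition state. For comparison, the path begins with a C1-O9 distance of 1.44 Å at the reactant end of the path and closes with a C5-S2 distance of 1.83 Å at the product end of the path.

How far has each bond come? C5-S2 has covered 28% of the way to its product bond order at the transition state, and C1-O9 has covered 63% of the way to its product bond order. Along the path C5-S2 lags behind C1-O9. And the path as a whole? Along the path the bonds change in one stage, and the transition state is central.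

What happens to the charges on the two atoms of the O9-S2 link? The calculation has O9 with a charge of -0.57 e at the reactant end of the path and O9 with a charge of -0.75 e at the transition state. For sulfur, the same two points carry S2 with a charge of 1.24 e at the reactant end of the path and S2 with a charge of 1.45 e at the transition state.

How high is the climb, then? Unless something else is named, barriers are counted from the reactant at its lowest located minimum and given in free energy (low modes after Grimme, 1 atm), in the gas phase, at ωB97M-V/def2-TZVP//B3LYP-D3(BJ)/def2-SVP. The calculation gives a barrier that comes to 36.7 kcal/mol above the reactant at its lowest located minimum, in free energy (low modes after Grimme, 1 atm) at ωB97M-V/def2-TZVP//B3LYP-D3(BJ)/def2-SVP in the gas phase. And where does the step end? On the far side stands a reaction energy that comes to -10.4 kcal/mol between the reactant and the product, each at its lowest located minimum, in free energy (low modes after Grimme, 1 atm) at ωB97M-V/def2-TZVP//B3LYP-D3(BJ)/def2-SVP in the gas phase.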